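`CO[C:3]([CH:9]=[CH2:2])=[CH2:4].C/[CH:5]=[CH:7]/[N+](=O)[O-]`

Start with the ring of atoms in which the bonds change. At the saddle point six atoms make it up: C2, C9, C3 and C4 from the diene `C=CC(=C)OC`, and C5 and C7 from its partner `C/C=C/[N+](=O)[O-]`. The shape of this transition state is endo. Written with its labels, the step is `CO[C:3]([CH:9]=[CH2:2])=[CH2:4].C/[CH:5]=[CH:7]/[N+](=O)[O-]>>CO[C:3]1=[CH:9][CH2:2][C@H:7]([N+](=O)[O-])[C@@H:5](C)[CH2:4]1`.

What can you read from the drawings alone? C3 carries the methoxy group, C5 a methyl group and C7 the nitro group. Two bonds form: C2-C7 is a new bond, and C4-C5 is a new bond as well. Inside the diene, C2-C9 drops to a single bond, C3-C4 drops to a single bond, and C9-C3 rises to a double bond. In the other molecule, C7-C5 drops to a single bond. The product `COC1=CC[C@H]([N+](=O)[O-])[C@@H](C)C1` has the nitro group and the methyl group on neighbouring ring carbons.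

Where do the geometries come from? The saddle point and the minima on both sides were optimised at B3LYP-D3(BJ)/def2-SVP, and the three further levels are single points on those structures. That leaves you with two questions. What does leaving the geometry's own level do to the barrier of this step? And how high is the barrier at each level?

You need a convention before any energy appears: energies are given in electronic energy at B3LYP-D3(BJ)/def2-SVP in the gas phase, unless something else is named, and a barrier is counted from the separated molecules.

Take the shifts one level at a time, and begin by keeping the basis set and changing only the first part of the name. Here the calculation finds that, in electronic energy in the gas phase, the change from B3LYP-D3(BJ)/def2-SVP to B3LYP/def2-SVP//B3LYP-D3(BJ)/def2-SVP raises the barrier, counted from the separated molecules, by 10.6 kcal/mol. Now go back to the starting name and change the basis set. For that move, in electronic energy in the gas phase, the change from B3LYP-D3(BJ)/def2-SVP to B3LYP-D3(BJ)/def2-TZVP//B3LYP-D3(BJ)/def2-SVP raises the barrier, counted from the separated molecules, by 4.6 kcal/mol. What about the level whose name differs in both parts? There, in electronic energy in the gas phase, the change from B3LYP-D3(BJ)/def2-SVP to ωB97M-V/def2-TZVP//B3LYP-D3(BJ)/def2-SVP raises the barrier, counted from the separated molecules, by 8.2 kcal/mol.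

Now to the barriers themselves, in the same order of levels. The starting point is a 7.8 kcal/mol barrier in electronic energy above the separated molecules at B3LYP-D3(BJ)/def2-SVP in the gas phase. Next comes an 18.4 kcal/mol barrier in electronic energy above the separated molecules at B3LYP/def2-SVP//B3LYP-D3(BJ)/def2-SVP in the gas phase. The third level gives you a 12.4 kcal/mol barrier in electronic energy above the separated molecules at B3LYP-D3(BJ)/def2-TZVP//B3LYP-D3(BJ)/def2-SVP in the gas phase. And the fourth? Its single points yield a 15.9 kcal/mol barrier in electronic energy above the separated molecules at ωB97M-V/def2-TZVP//B3LYP-D3(BJ)/def2-SVP in the gas phase.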